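A carbonyl group, a methylene group, a ring oxygen and an alkene carbon are the reacting sites in `C/C(c1ccncc1)=[C:6]1/[CH2:3][C:1](=O)[O:9]1>>CC(c1ccncc1)=[C:6]=[CH2:3].O=[C:1]=[O:9]`. As drawn, from left to right, this step is a loss of carbon dioxide from a 4-alkylidene beta-lactone to an allene. The reactant holds a four-membered ring of three carbons and one oxygen. Within that ring, C1 is the carbonyl carbon, C3 is the methylene carbon, O9 is the ring oxygen, and C6 is the ring carbon that carries the double bond leading out of the ring. The outer end of that double bond bears a methyl group and a pyridine ring, attached through the carbon opposite the pyridine nitrogen. The product side holds two molecules. One is the allene, in which C6 is the carbon shared by two double bonds and C3 is a methylene end. The other is carbon dioxide, made up of C1, O9 and the carbonyl oxygen of the reactant. Two bonds of the ring break: C3-C1 and O9-C6. The product side joins no pair of atoms that was unbonded in the reactant. The remaining two ring bonds change in kind: C3-C6 rises to a double bond, and C1-O9 rises to a double bond. Both reaction energies are taken between the separate, relaxed molecules of the two sides, the reactant side's energy being taken off the product side's; the level is B3LYP-D3(BJ)/def2-SVP in the gas phase, for geometries and harmonic frequencies too; throughout this class one molecule becomes two. This step's reaction energy is 0.3 kcal/mol in electronic energy and -2.9 kcal/mol with zero-point energy: a correction of -3.2 kcal/mol. Every vibration keeps some energy even at absolute zero, its zero-point energy; two molecules made from one have fewer vibrations together than the one had. Whatever the class, over 8,144 computed steps in which one molecule becomes two, the largest with 24 non-hydrogen atoms, the median correction is -3.8 kcal/mol, four in five from -5.0 kcal/mol to -2.4 kcal/mol; a step of an unknown class can go by this: take 3.8 kcal/mol off its electronic reaction energy, give or take 1.4 kcal/mol. Set apart as this class, 60 counted steps show a median correction of -3.1 kcal/mol, with -3.3 kcal/mol to -2.9 kcal/mol for four in five; this step lies inside that range. On a further step of the class the estimate of the reaction energy with zero-point energy is its electronic reaction energy less 3.1 kcal/mol, give or take 0.2 kcal/mol (how far that range reaches from its median); neither margin says how accurate a reaction energy is at this level: each measures the spread of the correction. On this step the coarser rule gives -3.5 kcal/mol against -2.9 kcal/mol computed: 0.6 kcal/mol apart, inside the coarser rule's margin of 1.4 kcal/mol. With the class's median instead, 0.3 kcal/mol less 3.1 kcal/mol makes -2.8 kcal/mol, 0.1 kcal/mol away from the computed -2.9 kcal/mol, inside the class's margin of 0.2 kcal/mol; of the two the class's rule lands nearer.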